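At the reactant end of the path two separate molecules lie side by side in a complex: `C1CC1[C:9]#[N+:2][O-:3]`, in which a cyclopropyl ring is attached to C9, and `C1[CH:7]=[CH:5]1`, a ring of three carbon atoms that holds the C7-C5 double bond. In the first molecule C9 is drawn with a triple bond to N2, N2 carries a formal positive charge, and O3 carries a formal negative charge. The product is `C1CC1[C:9]1=[N:2][O:3][C@H:5]2C[C@@H:7]12`. Comparison of the drawings shows what has to happen. C9-C7 forms. O3-C5 forms. C9-N2 drops to a double bond, and C7-C5 drops to a single bond. The new ring of the product holds C9, N2, O3, C5 and C7, and it shares the C7-C5 edge with the three-membered ring that was there from the start. At the transition state the reacting atoms form a ring of five atoms.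

Three questions are open. Where on the path does the transition state lie? How high is it? And how do the two new bonds stand at the points that can be inspected?

Two conventions are needed to follow the path: bond orders are Wiberg bond orders in the IAO basis, and energies are given in electronic energy at B3LYP-D3(BJ)/def2-SVP in the gas phase, unless something else is named, and a barrier is counted from the complex of the two partners.

The top of the climb is the place to look at the two gaps that separate the partners, from C9 to C7 and from O3 to C5. In the calculation, at 23% of the stretch of the path in which the bonds change the electronic energy at B3LYP-D3(BJ)/def2-SVP in the gas phase is 9.6 kcal/mol above the complex of the two partners, with C9-C7 at 2.27 Å (bond order 0.23), O3-C5 at 2.41 Å (0.18). On the location of this point, the transition state comes at 23% of the stretch of the path in which the bonds change, and judged by how far the bond changes have come, the transition state is early. The height of the transition state comes out as a barrier of 9.6 kcal/mol in electronic energy above the complex of the two partners at B3LYP-D3(BJ)/def2-SVP in the gas phase. A single-point energy on the same geometries yields a barrier of 12.2 kcal/mol in electronic energy above the complex of the two partners at ωB97M-V/def2-TZVP//B3LYP-D3(BJ)/def2-SVP in the gas phase.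

Beyond the top, what remains to be asked is whether the path has any further feature. On this question, along the path the bonds change in one stage. Each new bond has its own midpoint on the way to the product. For the carbon-carbon bond, C9-C7 reaches half of its change at 41% of the stretch of the path in which the bonds change. For the bond from oxygen to carbon, O3-C5 reaches half of its change at 51% of that stretch.

A point on the product side of the top is then worth inspecting, again with attention to the same two distances and their bond orders, and to where the energy stands against the complex. The computed path shows that at 52% of the stretch of the path in which the bonds change the electronic energy at B3LYP-D3(BJ)/def2-SVP in the gas phase is 4.9 kcal/mol below the complex of the two partners, with C9-C7 at 1.88 Å (bond order 0.69), O3-C5 at 2.15 Å (0.50).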